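`C[C:6](C)=[N+:4](C1CC1)[BH3-:7]>>C[CH:6](C)[N:4](C1CC1)[BH2:7]`

`COC(OC)[N+:4]([BH3-:7])=[C:6](C)C>>COC(OC)[N:4]([BH2:7])[CH:6](C)C`

Taken from left to right as drawn, the one reaction is a hydride shift from boron to carbon in the Lewis adduct of a borane and an imine and so is the other.

The two reactions differ in one group. In the cyclopropyl member that group is a three-membered carbon ring; in the dimethoxymethyl member it is a single carbon bearing two methoxy groups and one hydrogen. The left-hand side of each reaction is one molecule. In it, N4 carries a formal positive charge and is double-bonded to C6, which bears two methyl groups. N4 is also single-bonded to B7, which carries a formal negative charge and three hydrogens, H7 among them. The right-hand side is again one molecule, now with no formal charges. H7-C6 is the new bond, so C6 is the central carbon of an isopropyl group. B7-H7 is lost, which leaves B7 with two hydrogens, and C6-N4 drops to a single bond. The changed group stands directly on N4 on both sides of each reaction, and N4 is an atom whose bond to C6 changes. The group is thus bonded to a reacting atom and lies next to C6 and B7, with N4 between them. The methoxy oxygens of the dimethoxymethyl member stand one atom further off.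

The four numbers rest on the structures optimised at B3LYP-D3(BJ)/def2-SVP, on which the harmonic frequencies are computed at the same level; two reaction energies within 1.0 kcal/mol of each other are too close to call; otherwise the more negative one is named as the lower; both reaction energies are defined alike: the difference between the reactant and the product, each at its lowest located minimum, with the left-hand side subtracted; the level B3LYP-D3(BJ)/def2-SVP and the gas phase are common to the four reaction energies; each free energy is that of ideal gases at 1 atm and 298.15 K.

Taken in electronic energy, the reaction energy is -24.1 kcal/mol in the cyclopropyl member's case and -26.4 kcal/mol in the dimethoxymethyl member's: the dimethoxymethyl member is lower in reaction energy by 2.3 kcal/mol.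

For the reaction energy in free energy the calculation returns -20.9 kcal/mol for the cyclopropyl member and -23.6 kcal/mol for the dimethoxymethyl member; the difference comes to 2.7 kcal/mol, and the lower value belongs to the dimethoxymethyl member.

Run the dimethoxymethyl member's reaction forwards and the cyclopropyl member's backwards, on paper: the energy of that exchange is the dimethoxymethyl member's reaction energy less the cyclopropyl member's.

Between electronic energy and free energy the shifts in reaction energy are +3.2 kcal/mol for the cyclopropyl member, +2.8 kcal/mol for the dimethoxymethyl member; that takes the difference from -2.3 kcal/mol to -2.7 kcal/mol: a change of 0.4 kcal/mol.

Within the class (115 counted pairs from 80 reactions), 0.6 kcal/mol is the median size of a difference's change, 2.0 kcal/mol that of a reaction energy's shift; in eight pairs out of ten the change is 1.2 kcal/mol or less; ranking is possible in electronic energy for 79 pairs: in free energy the ranking comes out the same in 63, opposite in none, too close to call in 16; this pair is part of that count.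

Looking ahead to the next pair of this class, take the difference in free energy to be its value in electronic energy: within 1.2 kcal/mol of that value eight times out of ten; of the 79 ranked pairs the ranking survives in 63; the 0.6 kcal/mol of a difference compares with 2.0 kcal/mol for a reaction energy on its own: at least double; the accuracy of the harmonic treatment is not what these counts test.

For this pair the rule is off by 0.4 kcal/mol, a miss within the 1.2 kcal/mol that covers eight pairs in ten; and the dimethoxymethyl member keeps the lower reaction energy from electronic energy to free energy.

How often such an estimate holds was counted on some computed cases of the class; for further cases it may hold less often.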